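Read the drawings first, and ask what sits on the reacting atoms. The propyl member joins `C=CC(=C)CCC` to `N#C/C=C/Cl`; the methyl member joins `C=CC(=C)C` to the same partner. The labelled reaction of the propyl member is `CCC[C:3]([CH:7]=[CH2:5])=[CH2:6].N#C/[CH:8]=[CH:9]/Cl>>CCC[C:3]1=[CH:7][CH2:5][C@H:9](Cl)[C@@H:8](C#N)[CH2:6]1`. On the partner, C8 carries the cyano group and C9 the chlorine. On the other molecule, the termini C5 and C6 carry hydrogens alone, and the alkyl group stands on C3, an inner carbon. Two bonds form, C5-C9 and C6-C8, and a ring of six atoms closes. C5-C7, C3-C6 and C9-C8 each drop to a single bond, while C7-C3 rises to a double bond.

Where, then, is the one change? C3 forms no new bond; C5, C6, C8 and C9 are the atoms that do. The group stands next to C6, and C6 forms the bond to C8. What has to be known is how much a chain at that position does to the barrier of each member.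

The forecaster reasoned that a propyl group would donate slightly more than a methyl group. It expected a weak attractive contact between the longer chain and the cyano group. The forecaster judged that both effects would stay small. The forecaster concluded that the two barriers would be about the same, with a residual gap in favour of propyl.

Unless something else is named, an energy here is an electronic energy at ωB97M-V/def2-TZVP on geometries from B3LYP-D3(BJ)/def2-SVP in the gas phase, and a barrier is counted from the separated molecules. The barriers first: the blind forecast that the two barriers would come out about the same does not hold: the barrier in electronic energy above the separated molecules at ωB97M-V/def2-TZVP//B3LYP-D3(BJ)/def2-SVP in the gas phase for the methyl member, 20.0 kcal/mol, is higher than that for the propyl member, 18.9 kcal/mol. The blind forecast of 0.3 kcal/mol for the gap between the two barriers in electronic energy above the separated molecules at ωB97M-V/def2-TZVP//B3LYP-D3(BJ)/def2-SVP in the gas phase came out 0.8 kcal/mol too small. Put as the effect of the group on C3, the barrier in electronic energy above the separated molecules at ωB97M-V/def2-TZVP//B3LYP-D3(BJ)/def2-SVP in the gas phase of the propyl member lies 1.1 kcal/mol below that of the methyl member.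

Where in the transition state should one look? Start at the atom beside the group. That atom is C6, and its bond is C6-C8. Then comes C5-C9. A convention comes in here: bond orders are Wiberg bond orders in the IAO basis and charges are IAO charges, at B3LYP-D3(BJ)/def2-SVP. For these two bonds and their four carbons, the two members are about the same in the share of its change in bond order that C5-C9 has made, the share of its change in bond order that C6-C8 has made, the charge on C5, the charge on C6, the charge on C9 and the charge on C8, all at the transition state.

A sceptic still asks where on the path the saddle point lies. The transition state is early in both members.

And where does the step end, once the ring has closed? The reaction energy in electronic energy between the separate, relaxed molecules of the two sides at ωB97M-V/def2-TZVP//B3LYP-D3(BJ)/def2-SVP in the gas phase for the propyl member, -50.9 kcal/mol, is lower than that for the methyl member, -49.5 kcal/mol.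

One check remains: what do the barriers come to with the method behind the geometries? The barrier in electronic energy above the separated molecules at B3LYP-D3(BJ)/def2-SVP in the gas phase for the methyl member, 13.3 kcal/mol, and that for the propyl member, 12.8 kcal/mol, are about the same.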